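Which groups sit on the atoms that react in `Clc1cc(Cl)c[n:4]c1.C[C:8]1(C(F)(F)F)[O:9][O:3]1>>Clc1cc(Cl)c[n+:4]([O-:9])c1.C[C:8](C(F)(F)F)=[O:3]`? N4 carries no substituent. Its two ring neighbours each bear a hydrogen, and the two chlorine atoms stand on the next carbons along the ring, one on either side. On the other partner, C8 carries a methyl group and a trifluoromethyl group and is bonded to both O9 and O3.

The step drawn here, read from left to right, is an oxidation of a pyridine at nitrogen to its N-oxide by a dioxirane.

What are the two molecules on the left? The pyridine is a six-membered ring of five carbons and one nitrogen, with a third ring hydrogen on the carbon between the two chlorine-bearing carbons. The dioxirane is a three-membered ring of one carbon and two oxygens. Neither molecule carries a formal charge.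

What stands on the right? The first product is the N-oxide, in which N4 bears O9, with a formal positive charge on N4 and a formal negative charge on O9. The second product is a ketone, with C8 as its carbonyl carbon.

Which bonds change? N4-O9 forms. O9-O3 breaks, and O9-C8 breaks as well: O9 passes from the dioxirane to N4. O3-C8 rises to a double bond.

How does each reacting atom's count of neighbours compare across the two sides? N4 has two neighbours on the left and three on the right. C8 has four on the left and three on the right. O9 has two on the left and one on the right.

A reaction energy is the difference between the separate, relaxed molecules of the two sides; the geometries come from B3LYP-D3(BJ)/def2-SVP and stay the same at both levels; electronic energies in the gas phase are used throughout. At B3LYP/def2-SVP this step's reaction energy is -31.2 kcal/mol; at B3LYP-D3(BJ)/def2-SVP it is -31.5 kcal/mol: the reaction energy shifts by -0.3 kcal/mol. In this class, with 36 steps counted, the shift has its median at -0.7 kcal/mol; -1.3 kcal/mol to -0.3 kcal/mol holds eight of ten; this step, one of those counted, lies at the upper end of that span. With a further step of this class in hand, take 0.7 kcal/mol off its reaction energy at B3LYP/def2-SVP to estimate the one at B3LYP-D3(BJ)/def2-SVP, give or take 0.6 kcal/mol, as far as that span reaches from the median; what the margin covers is the shift's spread among the counted steps, not the error of either level; the margin, 0.6 kcal/mol, is more than half of the median's 0.7 kcal/mol: the rule tells which way the reaction energy shifts rather than by how much. This step by the rule: -31.2 kcal/mol less 0.7 kcal/mol comes to -31.9 kcal/mol, where B3LYP-D3(BJ)/def2-SVP gives -31.5 kcal/mol, a gap of 0.4 kcal/mol, inside the margin; without the median shift the two values lie 0.3 kcal/mol apart: on this step the rule widens the gap.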